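`C1CC1/[CH:5]=[S+:8]/[O-:2].C[C:4]#[C:9]c1ccoc1`

Two bonds have to form, C5-C4 and O2-C9, and in the same step C5-S8 drops to a single bond and C4-C9 drops from a triple to a double bond. One reactant is `C1CC1/[CH:5]=[S+:8]/[O-:2]`. Its carbon C5 carries one hydrogen and a cyclopropyl group and is doubly bonded to S8, and S8 is singly bonded to O2. As drawn, S8 bears a formal positive charge and O2 a formal negative charge, and the cyclopropyl group stands trans to O2 across the carbon-sulfur double bond. The atoms C5, S8 and O2 make a chain of three, and its two ends are the atoms that receive the new bonds. The other reactant is `C[C:4]#[C:9]c1ccoc1`, a molecule built around the carbon-carbon triple bond. Its carbon C4 carries a methyl group. Its carbon C9 carries a furan ring, a five-membered ring with one oxygen atom, attached through a ring carbon that has no bond to that oxygen. The product is `C[C:4]1=[C:9](c2ccoc2)[O:2][S:8][C@@H:5]1C1CC1`, a single five-membered ring that runs through C4, C9, O2, S8 and C5 and back to C4. The methyl group stays on C4 and the furan ring stays on C9, so these two groups sit at the two ends of the ring's carbon-carbon double bond. The cyclopropyl group stays on C5, which now holds single bonds to S8, C4, hydrogen and the cyclopropyl group and is drawn as a stereocentre of one configuration. S8 stands between C5 and O2 in the ring, and the product is drawn with no formal charges. Atom for atom, the reaction is `C1CC1/[CH:5]=[S+:8]/[O-:2].C[C:4]#[C:9]c1ccoc1>>C[C:4]1=[C:9](c2ccoc2)[O:2][S:8][C@@H:5]1C1CC1`. This reaction's class has a card, which rests on 39 reactions of our own computing; each is, as drawn, a 1,3-dipolar cycloaddition of a sulfine (a thiocarbonyl oxide) to an alkyne, and has a path that joins its two ends; all of them pair a thiocarbonyl S-oxide with an internal alkyne, and vary in the group trans to the oxygen on the thiocarbonyl S-oxide's hydrogen-bearing carbon and in the group on the triple bond across from the methyl group. At ωB97M-V/def2-TZVP//B3LYP-D3(BJ)/def2-SVP in the gas phase, all energies are electronic; a barrier counts from the separated molecules. The card's median barrier is 21.2 kcal/mol, and eight of ten of its barriers lie between 17.9 kcal/mol and 24.1 kcal/mol. How far such an estimate carries, the members show: left out in turn and given the median of the others, they are missed by 2.0 kcal/mol on the mean; for 49% of them the estimate lies within two kcal/mol. This reaction's own estimate, made without it, is 21.2 kcal/mol. Its calculated barrier is 24.0 kcal/mol. That lies at the upper edge of the span of the card's middle eight tenths. The estimate is 2.8 kcal/mol too low; this miss is larger than the card's mean error, 2.0 kcal/mol. At the saddle point, for C5-C4 the card's middle eight tenths run from 2.16 Å to 2.31 Å, the card's estimate is 2.28 Å, the calculated length 2.21 Å; for O2-C9 the card's middle eight tenths run from 2.09 Å to 2.28 Å, the card's estimate is 2.20 Å, the calculated length 2.22 Å. Judged by how far the bond changes have come, the transition state is early.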